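Question: which bonds must be made and broken in the step `C/[N+:2]([CH2-:1])=[CH:4]/[C:9](C)=O.FC(F)(F)[CH:6]=[CH2:7]>>C[N:2]1[CH2:1][CH2:7][C@H:6](C(F)(F)F)[C@H:4]1[C:9](C)=O`, and what do the molecules on each side carry at the reacting atoms?

As drawn, from left to right, this step is a 1,3-dipolar cycloaddition of an azomethine ylide to an alkene.

C4-C6 and C1-C7 are the two bonds to make, and neither side loses an atom. No bond breaks outright: C6-C7 drops to a single bond, and the carbon-nitrogen double bond of the ylide appears as a single bond in the product. The ylide on the left is an open chain with C1, N2 and C4 at its reacting centre. C1 is a methylene end with the formal negative charge. N2 carries the formal positive charge and a methyl group. C4 carries one hydrogen and an acetyl group, attached through its carbonyl carbon C9. In the alkene, C6 carries one hydrogen and the trifluoromethyl group, and C7 is a methylene end. The product on the right is a neutral pyrrolidine, its five-membered ring running through N2, C1, C7, C6 and C4. C4 and C6 are neighbouring stereocentres in that ring, and C1 and C7 are neighbouring methylene groups.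

One set of geometries, optimised at B3LYP-D3(BJ)/def2-SVP, serves both levels; the energies are electronic, in the gas phase; by reaction energy is meant the difference between the separate, relaxed molecules of the two sides. At B3LYP-D3(BJ)/def2-SVP this step's reaction energy is -54.6 kcal/mol; at ωB97M-V/def2-TZVP it is -59.3 kcal/mol: a shift of -4.7 kcal/mol. Among the 449 steps counted for this class, the shift has its median at -6.9 kcal/mol; -8.5 kcal/mol to -5.0 kcal/mol holds eight of ten; among those counted, this step lies over that span. For a further step in this class, its reaction energy at B3LYP-D3(BJ)/def2-SVP less 6.9 kcal/mol stands for the one at ωB97M-V/def2-TZVP, usually to within 1.9 kcal/mol (how far that span reaches from its median); that margin is on the change of level alone. This step by the rule: -54.6 kcal/mol less 6.9 kcal/mol comes to -61.5 kcal/mol; the calculation at ωB97M-V/def2-TZVP has -59.3 kcal/mol; the difference, 2.2 kcal/mol, is outside the margin.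

How often such an estimate holds was counted on some computed cases of the class; for further cases it may hold less often.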